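Groups on the reacting atoms, as drawn. In `COC(=O)[C:9]#[N+:1][S-:4]` a methyl ester group sits on C9. C9 is triply bonded to N1, N1 carries a formal positive charge, and S4, bonded to N1 alone, carries a formal negative charge. So this molecule is a nitrile sulfide with one substituent, the ester group, and that group sits on its carbon. In `COC(=O)[C:3]#[C:6]c1ccccc1` each alkyne carbon carries one group: C3 has a methyl ester group and C6 has a phenyl ring. That makes it an internal alkyne, methyl phenylpropiolate, with an ester group at one end and a phenyl ring at the other.

Now what happens at these atoms. C9-C3 forms, joining the carbon of the nitrile sulfide to the alkyne carbon that bears the ester group. S4-C6 forms, joining the terminal sulfur to the alkyne carbon that bears the phenyl ring. C9-N1 and C3-C6 are triple bonds in the reactants and ring bonds in the product. The link between nitrogen and sulfur stays in place.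

The product is `COC(=O)[c:9]1[n:1][s:4][c:6](-c2ccccc2)[c:3]1C(=O)OC`, an isothiazole. Its ring has five atoms, with sulfur and nitrogen as neighbours. Walking round it: C9, N1, S4, C6, C3, and back to C9. The ester group from the nitrile sulfide stays on C9, next to N1. The phenyl ring stays on C6, next to S4. The ester group from the alkyne stays on C3, between C9 and C6. So the two ester groups end up on neighbouring ring carbons, and all three ring carbons carry a group.

For this reaction's class there is a card, counted over 39 reactions that we computed ourselves; as drawn, each is a 1,3-dipolar cycloaddition of a nitrile sulfide to an alkyne, and each has a path that joins its two ends; all of them pair a nitrile sulfide with an internal alkyne, and vary in the group on the nitrile sulfide's carbon and in the group on the beta carbon of the alkynoate. A barrier counts from the separated molecules; all energies are electronic, at ωB97M-V/def2-TZVP//B3LYP-D3(BJ)/def2-SVP in the gas phase. The card's barriers have a median of 5.6 kcal/mol; eight of ten lie between 2.6 kcal/mol and 9.3 kcal/mol. The card's test on itself: each member is left out in turn and given the median of the others; the mean absolute error is 2.5 kcal/mol, and 44% of the estimates lie within two kcal/mol. Made without this reaction, the estimate is 5.5 kcal/mol. Calculated, the barrier is 6.5 kcal/mol. This barrier lies inside the span in which eight of ten of the card's barriers lie. The estimate came out 1.0 kcal/mol too low, a miss smaller than the card's mean error of 2.5 kcal/mol. At the saddle point, C9-C3 measures 2.30 Å to 2.51 Å in eight of ten of the card's reactions, 2.42 Å by the card's estimate and 2.29 Å in the calculation; S4-C6 measures 2.61 Å to 2.88 Å in eight of ten of the card's reactions, 2.70 Å by the card's estimate and 2.84 Å in the calculation. By how far its bonds have changed, this is an early transition state.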